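A: The bonds to account for in `C[C:2]#[N+:3][N-:10]/[C:1](C)=[C:6](/C1OCCO1)[CH3:5]>>C/[CH:2]=[N:3]/[N:10]=[C:1](/C)[C:6](C1OCCO1)=[CH2:5]` are H5-C2, which forms, and H5-C5, which breaks. H5 leaves the methyl carbon C5 and ends up on the nitrile carbon C2.

B: And the heavy atoms between those two carbons?

A: C5-C6 rises to a double bond, C6-C1 drops to a single bond, and C1-N10 rises to a double bond. N3-C2 is drawn triple on the left and double on the right. The five-membered ring with two oxygens on C6 is drawn alike on both sides.

B: As drawn, from left to right, this step is a [1,6] shift of hydrogen from a methyl group, cis to the dipole on the far carbon of the vinyl group, to the nitrile carbon of an N-vinyl nitrile imine, giving an azine. This shift is one of two rival steps of this nitrile imine, and this calculation does not show it to beat the other, ring closure to a 4H-pyrazole.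

A: The saddle point and the minima on both sides were optimised at B3LYP-D3(BJ)/def2-SVP, and every other level here is a single point on those geometries.

B: How high is the climb to that saddle point, and how far does the number differ from level to level?

A: The level is B3LYP-D3(BJ)/def2-SVP in the gas phase, the energies are given in electronic energy and a barrier is counted from the reactant at its lowest located minimum, unless something else is named. The climb comes out as a 21.9 kcal/mol barrier at B3LYP-D3(BJ)/def2-SVP in the gas phase, in electronic energy, above the reactant at its lowest located minimum. For the step from end to end, the calculation finds a -20.8 kcal/mol reaction energy at B3LYP-D3(BJ)/def2-SVP in the gas phase, in electronic energy, between the reactant and the product, each at its lowest located minimum.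

B: What comes out at B3LYP/6-31G(d)?

A: That single point yields a 22.0 kcal/mol barrier at B3LYP/6-31G(d)//B3LYP-D3(BJ)/def2-SVP in the gas phase, in electronic energy, above the reactant at its lowest located minimum. Beside it stands a -21.8 kcal/mol reaction energy at B3LYP/6-31G(d)//B3LYP-D3(BJ)/def2-SVP in the gas phase, in electronic energy, between the reactant and the product, each at its lowest located minimum. With B3LYP-D3(BJ)/def2-SVP as the reference, B3LYP/6-31G(d)//B3LYP-D3(BJ)/def2-SVP moves the barrier, counted from the reactant at its lowest located minimum, by no more than 0.1 kcal/mol, in electronic energy in the gas phase: the two values count as about the same.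

B: And at PBE0-D3(BJ)/def2-TZVP?

A: Here the climb is a 20.4 kcal/mol barrier at PBE0-D3(BJ)/def2-TZVP//B3LYP-D3(BJ)/def2-SVP in the gas phase, in electronic energy, above the reactant at its lowest located minimum. The step from end to end has a -21.2 kcal/mol reaction energy at PBE0-D3(BJ)/def2-TZVP//B3LYP-D3(BJ)/def2-SVP in the gas phase, in electronic energy, between the reactant and the product, each at its lowest located minimum. With B3LYP-D3(BJ)/def2-SVP as the reference, PBE0-D3(BJ)/def2-TZVP//B3LYP-D3(BJ)/def2-SVP gives a barrier, counted from the reactant at its lowest located minimum, that is 1.5 kcal/mol lower, in electronic energy in the gas phase.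

B: Now the two range-separated names, starting with ωB97M-V/def2-TZVP.

A: The same geometries give a 22.7 kcal/mol barrier at ωB97M-V/def2-TZVP//B3LYP-D3(BJ)/def2-SVP in the gas phase, in electronic energy, above the reactant at its lowest located minimum. Next to that comes a -27.8 kcal/mol reaction energy at ωB97M-V/def2-TZVP//B3LYP-D3(BJ)/def2-SVP in the gas phase, in electronic energy, between the reactant and the product, each at its lowest located minimum. With B3LYP-D3(BJ)/def2-SVP as the reference, ωB97M-V/def2-TZVP//B3LYP-D3(BJ)/def2-SVP moves the barrier, counted from the reactant at its lowest located minimum, by no more than 0.8 kcal/mol, in electronic energy in the gas phase: the two values count as about the same.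

B: Then ωB97X-D/6-311+G(d,p)?

A: That single point has a 21.8 kcal/mol barrier at ωB97X-D/6-311+G(d,p)//B3LYP-D3(BJ)/def2-SVP in the gas phase, in electronic energy, above the reactant at its lowest located minimum. For the two ends of the step there is a -26.4 kcal/mol reaction energy at ωB97X-D/6-311+G(d,p)//B3LYP-D3(BJ)/def2-SVP in the gas phase, in electronic energy, between the reactant and the product, each at its lowest located minimum. With B3LYP-D3(BJ)/def2-SVP as the reference, ωB97X-D/6-311+G(d,p)//B3LYP-D3(BJ)/def2-SVP moves the barrier, counted from the reactant at its lowest located minimum, by no more than 0.1 kcal/mol, in electronic energy in the gas phase: the two values count as about the same.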